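Student: How does this open molecule turn into a ring, and what does that cost?

Tutor: How far apart are the two atoms that must bond when the climb reaches its top? Begin with the drawing, `C/[C:4](=[N:1]\c1ccccc1)[N-:5][N+:7]#[C:2]c1ccco1>>C[c:4]1[n:1](-c2ccccc2)[c:2](-c2ccco2)[n:7][n:5]1`, and let us walk through it atom by atom.

The step drawn here, read from left to right, is a ring closure of an N-imidoyl nitrile imine to a 4H-1,2,4-triazole.

On the left, C4 carries a methyl group, is doubly bonded to N1 and singly bonded to N5, which bears the formal negative charge. N5 is joined to N7, which bears the formal positive charge, and N7 is triply bonded to C2. The furan ring sits on C2 and the phenyl group sits on N1. On the right, C4, N1, C2, N7 and N5 make up a five-membered ring.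

The one bond that forms is C2-N1. The drawing also rearranges its neighbours: C4-N1 drops to a single bond, N5-C4 gains double-bond character, and C2-N7 is triple on the left and a ring bond on the right. So three questions stand open. What separates C2 and N1 at the saddle point? How much has each bond changed there? And how high is the barrier?

The optimised structures place C2-N1 at 2.53 Å at the transition state and C2-N1 at 1.38 Å at the product end of the path.

Now the bonding at the saddle point. The bond orders are of Wiberg's kind, in the IAO basis and the charges are IAO charges, at B3LYP-D3(BJ)/def2-SVP. C2-N1 has made 8% of its change in bond order at the transition state, with a C2-N1 bond order of 0.14. The neighbouring bonds stand at an N5-C4 bond order of 1.15, a C2-N7 bond order of 2.14 and a C4-N1 bond order of 1.68. This is an early transition state.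

Has charge moved between the two atoms by this point? On the carbon side the calculation has C2 with a charge of 0.05 e at the reactant end of the path, beside C2 with a charge of 0.08 e at the transition state. On the nitrogen side it has N1 with a charge of -0.34 e at the reactant end of the path, beside N1 with a charge of -0.33 e at the transition state.

How high, then, is the climb? Unless something else is named, an energy here is an electronic energy at ωB97M-V/def2-TZVP on geometries from B3LYP-D3(BJ)/def2-SVP in the gas phase and a barrier is counted from the minimum at the reactant end of the path. On that footing the computed step has a barrier of 2.9 kcal/mol at ωB97M-V/def2-TZVP//B3LYP-D3(BJ)/def2-SVP in the gas phase, in electronic energy, above the minimum at the reactant end of the path.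

Does a continuum of acetonitrile alter the picture? The barrier, counted from the minimum at the reactant end of the path, moves by 0.1 kcal/mol on the way from the gas phase into the SMD (solvation model based on density) continuum model of acetonitrile, at B3LYP-D3(BJ)/def2-SVP, in electronic energy: the two values count as about the same.

Where does the step end? It closes with a -60.8 kcal/mol reaction energy at ωB97M-V/def2-TZVP//B3LYP-D3(BJ)/def2-SVP in the gas phase, in electronic energy, between the minima at the two ends of the path.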